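`Cl[C:7]([CH:2]=[C:3]=[O:4])=[O:6].CCC[CH:10]=[O:5]>>CCC[C@@H:10]1[O:6][C:7](Cl)=[CH:2][C:3](=[O:4])[O:5]1`

`Cl[C:7]([CH:2]=[C:3]=[O:4])=[O:6].C1COC([CH:10]=[O:5])O1>>Cl[C:7]1=[CH:2][C:3](=[O:4])[O:5][C@@H:10](C2OCCO2)[O:6]1`

One class holds both reactions shown: taken from left to right as drawn, either one is a [4+2] cycloaddition of an alpha-oxoketene with a carbonyl compound to a 1,3-dioxin-4-one.

The propyl member and the 1,3-dioxolan-2-yl member have the same alpha-oxoketene on the left-hand side: C7 carries chlorine and a carbonyl oxygen, O6, and is joined through C2 to the ketene carbon C3, which ends in O4. Beside it stands an aldehyde, with C10 doubly bonded to O5. The right-hand side of each reaction is one molecule with a six-membered ring. Its ring atoms run C10, O6, C7, C2, C3, O5 and back to C10. Two bonds are new there: O6-C10 and C3-O5. C7-C2 rises to a double bond, while O6-C7, C2-C3 and C10-O5 each drops to a single bond. The one group that is changed stands on C10: a propyl group in the propyl member, and in the 1,3-dioxolan-2-yl member a 1,3-dioxolan-2-yl group, attached through the carbon between its two ring oxygens. On the left-hand side, C10 is the carbonyl carbon of the aldehyde; on the right-hand side, it is the ring carbon between O5 and O6. The changed group therefore sits directly on an atom whose bonds change.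

Lower means more negative or less positive, and a lower member is named only where the two differ by more than 1.0 kcal/mol; what is compared throughout is the electronic reaction energy in the gas phase; the same structures, those optimised at B3LYP-D3(BJ)/def2-SVP, are used at both levels; for both members the reaction energy is taken between the separate, relaxed molecules of the two sides, right-hand side less left-hand side.

The reaction energies at B3LYP/def2-SVP are -16.3 kcal/mol (the propyl member) and -20.0 kcal/mol (the 1,3-dioxolan-2-yl member): a difference of 3.7 kcal/mol, and the 1,3-dioxolan-2-yl member lies lower.

At B3LYP-D3(BJ)/def2-SVP the reaction energy of the propyl member is -21.5 kcal/mol and that of the 1,3-dioxolan-2-yl member -25.3 kcal/mol; the two differ by 3.8 kcal/mol, with the 1,3-dioxolan-2-yl member the lower.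

On paper, the 1,3-dioxolan-2-yl member's reaction forwards and the propyl member's backwards add up to an exchange, whose energy is the 1,3-dioxolan-2-yl member's reaction energy less the propyl member's.

The propyl member's reaction energy shifts by -5.2 kcal/mol between B3LYP/def2-SVP and B3LYP-D3(BJ)/def2-SVP; the 1,3-dioxolan-2-yl member's shifts by -5.3 kcal/mol; that takes the difference from -3.7 kcal/mol to -3.8 kcal/mol: a change of 0.1 kcal/mol.

The count for this class covers 824 pairs built from 468 reactions: the median shift of a reaction energy is 5.6 kcal/mol in size, the median change of a difference 0.5 kcal/mol; eight in ten differences change by 1.1 kcal/mol or less; for the 568 pairs that can be ranked at B3LYP/def2-SVP, the ranking at B3LYP-D3(BJ)/def2-SVP is the same in 499, reversed in 1 and too close to call in 68; this pair was itself counted.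

On a further pair from this class, take the difference at B3LYP-D3(BJ)/def2-SVP to be its value at B3LYP/def2-SVP: within 1.1 kcal/mol of that value eight times out of ten; the lower member stays the lower in 499 of 568 pairs that can be ranked; for a single reaction energy the median shift is 5.6 kcal/mol, two times the difference's 0.5 kcal/mol or more; the accuracy of either level is not what these counts test.

This pair's own difference changes by 0.1 kcal/mol between the two settings, within the rule's 1.1 kcal/mol; the 1,3-dioxolan-2-yl member stays the lower member, at B3LYP/def2-SVP and at B3LYP-D3(BJ)/def2-SVP.

How often such an estimate holds was counted on some computed cases of the class; for further cases it may hold less often.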